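Student: How high is the barrier of `C/[CH:5]=[CH:6]/[CH:4]=[CH:1]/Cl.C1COC([CH:9]=[O:8])O1>>C[C@@H:5]1[CH:6]=[CH:4][C@H:1](Cl)[C@H:9](C2OCCO2)[O:8]1`, and how far does that number differ from one level of theory to the next?

Tutor: Start with the bonds that have to be made. C1-C9 forms and C5-O8 forms, and these two new bonds close a ring. Look at the bonds already there as well. C9-O8 drops to a single bond. C1-C4 drops to a single bond, C6-C5 drops to a single bond, and C4-C6 rises to a double bond. The chlorine stays on C1, the methyl group stays on C5, and the five-membered ring with its two oxygens stays on C9. Walk around the new ring of the product and you pass C5, C6, C4, C1, C9 and O8, six atoms in all.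

As drawn, from left to right, this step is a hetero-Diels-Alder reaction of a diene with a heterodienophile.

The saddle point and the minima on both sides were optimised at B3LYP-D3(BJ)/def2-SVP. At the saddle point the reacting atoms form a ring of six atoms, and the shape is endo. Every other level we take up is a single point on those geometries.

Two questions are open, then. How high is the barrier at the level of the geometry, and what does the reaction energy come to? And what do the other levels give for those two numbers?

What follows is electronic energy at B3LYP-D3(BJ)/def2-SVP in the gas phase, with each barrier counted from the separated molecules, wherever nothing else is named. The calculation places this step at a 10.5 kcal/mol barrier at B3LYP-D3(BJ)/def2-SVP in the gas phase, in electronic energy, above the separated molecules. For the step as a whole it finds a -31.2 kcal/mol reaction energy at B3LYP-D3(BJ)/def2-SVP in the gas phase, in electronic energy, between the separate, relaxed molecules of the two sides.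

Now a second basis set. On the same geometries we find a 16.3 kcal/mol barrier at B3LYP-D3(BJ)/def2-TZVP//B3LYP-D3(BJ)/def2-SVP in the gas phase, in electronic energy, above the separated molecules. The reaction comes out with a -23.9 kcal/mol reaction energy at B3LYP-D3(BJ)/def2-TZVP//B3LYP-D3(BJ)/def2-SVP in the gas phase, in electronic energy, between the separate, relaxed molecules of the two sides. With B3LYP-D3(BJ)/def2-SVP as the reference, B3LYP-D3(BJ)/def2-TZVP//B3LYP-D3(BJ)/def2-SVP gives a barrier, counted from the separated molecules, that is 5.8 kcal/mol higher, in electronic energy in the gas phase.

Next in line is a different functional. On those geometries the step carries a 13.9 kcal/mol barrier at PBE0-D3(BJ)/def2-TZVP//B3LYP-D3(BJ)/def2-SVP in the gas phase, in electronic energy, above the separated molecules. For the reaction we get a -33.2 kcal/mol reaction energy at PBE0-D3(BJ)/def2-TZVP//B3LYP-D3(BJ)/def2-SVP in the gas phase, in electronic energy, between the separate, relaxed molecules of the two sides. With B3LYP-D3(BJ)/def2-SVP as the reference, PBE0-D3(BJ)/def2-TZVP//B3LYP-D3(BJ)/def2-SVP gives a barrier, counted from the separated molecules, that is 3.4 kcal/mol higher, in electronic energy in the gas phase.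

Last comes a third functional. On the same geometries the step has a 19.7 kcal/mol barrier at ωB97X-D/def2-TZVP//B3LYP-D3(BJ)/def2-SVP in the gas phase, in electronic energy, above the separated molecules. The reaction comes to a -29.3 kcal/mol reaction energy at ωB97X-D/def2-TZVP//B3LYP-D3(BJ)/def2-SVP in the gas phase, in electronic energy, between the separate, relaxed molecules of the two sides. With B3LYP-D3(BJ)/def2-SVP as the reference, ωB97X-D/def2-TZVP//B3LYP-D3(BJ)/def2-SVP gives a barrier, counted from the separated molecules, that is 9.2 kcal/mol higher, in electronic energy in the gas phase.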